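Note to self, the step as drawn: `[CH:5]#[N+:4][O-:6].C1C[C:2](=[O:3])C1>>C1C[C:2]2(C1)[O:6][N:4]=[CH:5][O:3]2`.

At the reacting atoms, C5 bears just a hydrogen and is triple-bonded to N4, which carries a formal plus charge and holds O6 with its formal minus charge. C2 is a carbonyl carbon, double-bonded to O3 and flanked by two ring methylene groups.

The step drawn here, read from left to right, is a 1,3-dipolar cycloaddition of a nitrile oxide to a carbonyl group.

On the left stand two molecules: `[CH:5]#[N+:4][O-:6]`, a nitrile oxide with hydrogen on its carbon, and `[O:3]=[C:2]1CCC1`, cyclobutanone, a four-membered ring ketone. On the right stands one molecule, `[CH:5]1=[N:4][O:6][C:2]2(CCC2)[O:3]1`, with a new five-membered ring that shares one carbon with the four-membered ring, a spiro centre. Two bonds form: C5-O3 and O6-C2. C5-N4 drops to a double bond, and O3-C2 drops to a single bond. The formal charges on N4 and O6 are gone on the product side, and C2 now bears two oxygens.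

Both levels are run on one set of geometries, from B3LYP-D3(BJ)/def2-SVP; the comparison is of electronic energies in the gas phase; by reaction energy is meant the difference between the separate, relaxed molecules of the two sides.

For this step the calculation gives a reaction energy of -27.0 kcal/mol at B3LYP/def2-SVP and of -30.9 kcal/mol at B3LYP-D3(BJ)/def2-SVP, a shift of -3.9 kcal/mol.

Within the class, over 73 counted steps, the shift has a median of -5.1 kcal/mol, eight of ten from -5.7 kcal/mol to -4.2 kcal/mol; among those counted, this step lies over that span.

As to a further step of the class, its reaction energy at B3LYP/def2-SVP less 5.1 kcal/mol stands for the one at B3LYP-D3(BJ)/def2-SVP, allowing 0.9 kcal/mol, as far as that span reaches from the median; that margin is on the change of level alone.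

On this step: -27.0 kcal/mol less 5.1 kcal/mol gives -32.1 kcal/mol, where B3LYP-D3(BJ)/def2-SVP gives -30.9 kcal/mol; 1.2 kcal/mol apart, outside the margin.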